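`COC(OC)[CH2:9][C:1][N:3](C)C`

Groups, straight off the drawing: a dimethylamino group sits on C1 through N3, and a dimethoxymethyl group sits on the neighbouring carbon C9, in `COC(OC)[CH2:9][C:1][N:3](C)C>>COC(OC)/[CH:9]=[CH:1]/[N:3](C)C`. The step drawn here, read from left to right, is a 1,2-shift of hydrogen in a singlet carbene.

Left side: one open-chain molecule, whose end carbon C1 is drawn with two bonds, to C9 and to N3, and with no hydrogen on it. C9 is a methylene carbon, and one of its two hydrogens is called H9 here. That named hydrogen is the atom to watch. Right side: one open-chain molecule again, built from the same atoms, an isomer of the left side, with a carbon-carbon double bond between C9 and C1. Neither side carries a formal charge as drawn. Now the bookkeeping. H9-C1 forms, the one new bond on the product side. H9-C9 breaks, the one bond that is gone. C9-C1, drawn single on the left, rises to a double bond. Each of the two carbons of that double bond carries one hydrogen on the right, and the drawing puts the dimethylamino group and the dimethoxymethyl group trans across it.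

The class is one in which one molecule becomes another; both reaction energies are taken between the reactant and the product, each at its lowest located minimum, the reactant side's energy being taken off the product side's; energies, geometries and harmonic frequencies alike come from B3LYP-D3(BJ)/def2-SVP, gas phase; free energies are for ideal gases at 298.15 K, each species at 1 atm. This step has an electronic reaction energy of -34.0 kcal/mol; in free energy it stands at -32.3 kcal/mol: a correction of +1.7 kcal/mol. By itself the entropy term is +1.0 kcal/mol: no molecule is gained or lost, so little free motion is traded for vibration or back; the remaining +0.7 kcal/mol of the correction comes from zero-point energy and thermal enthalpy. Across all classes, over 14,077 computed steps in which one molecule becomes another (none larger than 26 non-hydrogen atoms), the corrections have their median at 0.0 kcal/mol; -1.7 kcal/mol to +2.8 kcal/mol holds four in five; for a step whose class is not counted, that gives: the electronic reaction energy as it stands, margin 2.8 kcal/mol. In this one class 117 steps are counted: median correction +1.7 kcal/mol, four fifths of them between +0.3 kcal/mol and +2.8 kcal/mol; the step told here stands inside that range. The finer rule puts the reaction energy in free energy of a further step of the class at its electronic reaction energy plus 1.7 kcal/mol, margin 1.4 kcal/mol (how far that range reaches from its median); the margins told here describe the correction's spread, not the reaction energy's accuracy. Worked on this step, the rule by the count of molecules keeps -34.0 kcal/mol; computed: -32.3 kcal/mol; 1.7 kcal/mol apart, inside the count's margin of 2.8 kcal/mol. With the class's median, -34.0 kcal/mol plus 1.7 kcal/mol, the estimate for this step, -32.3 kcal/mol, meets the computed value to the tenth; here the class's rule comes nearer.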